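Look at the reactant with me, `C[CH:2]([C:1]1(C)O[C:5]1=O)[NH:7]N`, and hear what the forecaster thought on seeing it. The forecaster reasoned that the carbonyl carbon of the small lactone ring would invite attack by a nitrogen lone pair. It reasoned that N7 could reach C5 through an arrangement of four atoms.

What do the drawn structures themselves tell you? In the reactant C1, the ring oxygen and C5 make a ring of three atoms, and C2, attached to C1, carries N7. In the product, `C/[CH:2]=[C:1](\C)O[C:5](=O)[NH:7]N`, that ring is gone. C5-C1 breaks, N7-C2 breaks, and N7-C5 forms. C1-C2 rises to a double bond. The reacting atoms N7, C2, C1 and C5 make up a ring of four atoms at the saddle point, and the product side is one molecule.

How high would the climb be? The forecaster expected three bonds changing at once in so tight an arrangement to be costly. It thought that the terminal amino group on N7 would take something from the nucleophilic power of that nitrogen (probably a mistake, since such a neighbour usually adds to that power through the alpha effect), and that the methyl groups would help the emerging double bond only slightly. The forecaster concluded that the barrier should be high.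

And the geometry? The forecaster pictured N7-C5 as advanced but not yet made at the saddle point, and it pictured N7-C2 as stretched. The forecaster judged bond making and bond breaking to be in balance, so it expected a central transition state.

Now to the calculation, beginning with the geometry. The saddle point shows 1.63 Å for C5-C1 and 2.03 Å for N7-C2 and 1.53 Å for N7-C5 at the transition state. For the two bonds that N7 takes part in, N7-C5 at the transition state, 1.53 Å, is shorter than N7-C2, 2.03 Å.

How far has each bond changed in that picture? You need a definition here: by bond order is meant the Wiberg bond order in the IAO basis, by charge the IAO charge, at B3LYP-D3(BJ)/def2-SVP on the data set's geometries. On the bond that forms and the ring bond that breaks: N7-C5 has made 70% of its change in bond order at the transition state, and C5-C1 has made 37% of its change in bond order. On the carbon-nitrogen bond that breaks: N7-C2 has made 57% of its change in bond order. The calculation finds that at the transition state, N7-C5 is further along than C5-C1. Over the whole set, the three forming and breaking bonds have made 54% of their change in bond order on average at the transition state. The bond between the two carbon atoms of the coming alkene appears as C1-C2 with a bond order of 1.21. Where does the charge sit? The calculation gives a charge of 0.50 e on C5 and a charge of -0.21 e on N7.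

Next the energies, and a convention comes with them: energies are given in electronic energy at B3LYP-D3/TZVP in the gas phase, unless something else is named, and a barrier is counted from the reactant as the data set optimised it on its own. The energies are the RGD1 data set's own, at B3LYP-D3/TZVP; the set assigned the saddle point to this reaction with a trained classifier and reports no path followed from it at a DFT level; bond orders and charges are ours, at B3LYP-D3(BJ)/def2-SVP on the data set's geometries. The data set lists this step in the opposite direction: the side told here as the reactant is the one that it lists as the product, and the barrier told here is counted from the data set's own energies of the saddle point and of that side.

How high is the climb? The calculation gives a 47.1 kcal/mol barrier in electronic energy at B3LYP-D3/TZVP in the gas phase (above the reactant as the data set optimised it on its own). What of the two sides against each other? The calculation gives a reaction energy of -29.4 kcal/mol in electronic energy at B3LYP-D3/TZVP in the gas phase (between the molecules of the two sides, each as the data set optimised it on its own). For the way back it gives a reverse barrier of 76.5 kcal/mol in electronic energy at B3LYP-D3/TZVP in the gas phase (above the product as the data set optimised it on its own).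

Now you can go through the forecast item by item. On the barrier: the blind forecast of 39.0 kcal/mol for the barrier in electronic energy at B3LYP-D3/TZVP in the gas phase (above the reactant as the data set optimised it on its own) lies 8.1 kcal/mol under the calculated value. On the breaking carbon-nitrogen bond: the blind forecast of 2.00 Å for N7-C2 at the transition state is 0.03 Å shorter than the calculated value and counts as a hit. On the forming carbon-nitrogen bond: the forecast of 1.90 Å for N7-C5 is 0.37 Å longer than the calculated value. On the position of the saddle point: the blind forecast that the transition state would be central holds: the transition state is central.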